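Take the drawn reaction, `COC(=O)[CH:8]=[N+:3]=[N-:1].O=[N+]([O-])[C:6]1=[CH:4]CCC1>>COC(=O)[C@H:8]1[N:3]=[N:1][C@@H:4]2CCC[C@:6]12[N+](=O)[O-]`, and look at the reacting atoms first. C8 carries the ester group and a hydrogen, and it is bonded to the nitrogen chain through N3, with N1 at the far end. On the other molecule, C6 carries the nitro group and is double-bonded to C4, and C4 carries one hydrogen. Both alkene carbons also belong to the carbocycle.

The step drawn here, read from left to right, is a 1,3-dipolar cycloaddition of a diazo compound to an alkene. Partner A is `COC(=O)[CH:8]=[N+:3]=[N-:1]`, which bears N1, N3 and C8, and partner B is `O=[N+]([O-])[C:6]1=[CH:4]CCC1`, which bears C4 and C6.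

Two bonds have to form: C8-C6 and N1-C4. They close a new ring of C8, N3, N1, C4 and C6. C6-C4 drops to a single bond, and C8-N3 drops to a single bond. The nitro group ends up on a ring-fusion carbon, C6, and the ester group stays on C8. That leaves plain questions. How far apart are the new bonding atoms at the saddle point, how far have the bonds come, which partner gives electrons, and what does it all cost?

The optimised saddle point has a single imaginary frequency of 440i cm-1, with lengths of 2.27 Å for C8-C6 and 2.09 Å for N1-C4 at the transition state. The path ends with C8-C6 at 1.55 Å at the product end of the path and N1-C4 at 1.48 Å.

For the progress of the bonds, one convention is needed: the charges are IAO charges and the bond orders are of Wiberg's kind, in the IAO basis, at B3LYP-D3(BJ)/def2-SVP. The saddle point carries a bond order of 0.33 for C8-C6 at the transition state and a bond order of 0.39 for N1-C4. Inside the partners the old bonds carry a bond order of 1.26 for C8-N3, a bond order of 1.41 for C6-C4 and a bond order of 2.25 for N3-N1. In terms of progress, C8-C6 has made 34% of its change in bond order, and N1-C4 has made 40% of its change in bond order.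

Where does that put the saddle point between the two ends? The two forming bonds have made 37% of their change in bond order on average, and this is an early transition state. The path has a single stage.

Which way does charge go? Partner A has given up 0.09 e of charge at the transition state, and partner B has taken up 0.09 e of charge at the transition state.

Now for the costs. Unless the sentence names something else, read every energy as electronic energy at M06-2X/def2-TZVP on geometries from B3LYP-D3(BJ)/def2-SVP in the gas phase and every barrier as measured from the complex of the two partners. What does it take to bend each partner into shape? The electronic distortion energy of partner A at B3LYP-D3(BJ)/def2-SVP in the gas phase, 23.9 kcal/mol, is larger than that of partner B, 10.3 kcal/mol. Once the bent partners meet, the calculation has an electronic interaction energy of -22.7 kcal/mol between the two distorted partners at the transition state at B3LYP-D3(BJ)/def2-SVP in the gas phase.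

How high is the climb from the complex? The answer is a barrier of 24.4 kcal/mol in electronic energy above the complex of the two partners at M06-2X/def2-TZVP//B3LYP-D3(BJ)/def2-SVP in the gas phase.

Where does the step end? It closes with a reaction energy of -21.3 kcal/mol in electronic energy between the minima at the two ends of the path at M06-2X/def2-TZVP//B3LYP-D3(BJ)/def2-SVP in the gas phase.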